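In the reactant `[H]/N=C(\C)[N:7](C)[O:2][CH2:3]C` the nitrogen N7 carries three groups: a methyl group, the carbon of an amidine unit that also bears a methyl group and an imine nitrogen with its hydrogen, and the oxygen O2. O2 in turn holds an ethyl group through its methylene carbon C3. N7 and C3 are thus both bonded to O2 and are separated by this one atom. In the product `[H]/N=C(\C)[N+:7](C)([O-:2])[CH2:3]C` the ethyl group stands on N7, which now has four substituents and a formal positive charge, while O2 keeps only its bond to N7 and has a formal negative charge. The whole change is written `[H]/N=C(\C)[N:7](C)[O:2][CH2:3]C>>[H]/N=C(\C)[N+:7](C)([O-:2])[CH2:3]C`. Read off the drawings, C3-O2 breaks and C3-N7 forms, and the bond between N7 and O2 is drawn single on both sides. The methylene carbon therefore migrates from oxygen to the neighbouring nitrogen within one molecule, and a neutral species turns into one with separated formal charges.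

The saddle point of this migration and the minima on both sides of it were optimised at B3LYP-D3(BJ)/def2-SVP; the remaining levels enter as single points on those structures. What does the migration cost at the geometry's own level? What do the other levels give for the same saddle point? And what is the energy of the charge-separated product against the reactant? One convention comes before the energies: unless something else is named, an energy here is an electronic energy at B3LYP-D3(BJ)/def2-SVP in the gas phase, and a barrier is counted from the minimum at the reactant end of the path.

For the barrier, with the saddle point and the minima on both sides kept as optimised at B3LYP-D3(BJ)/def2-SVP, the barrier in electronic energy above the minimum at the reactant end of the path in the gas phase comes to 75.1 kcal/mol at B3LYP-D3(BJ)/def2-SVP, 76.6 kcal/mol at B3LYP/def2-SVP and 76.9 kcal/mol at M06-2X/def2-TZVP.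

The energy of the product is taken next. At the level of the optimisation the calculation finds a 23.7 kcal/mol reaction energy in electronic energy between the minima at the two ends of the path at B3LYP-D3(BJ)/def2-SVP in the gas phase. The single points at the second level yield a 26.4 kcal/mol reaction energy in electronic energy between the minima at the two ends of the path at B3LYP/def2-SVP//B3LYP-D3(BJ)/def2-SVP in the gas phase. The third level returns a 19.4 kcal/mol reaction energy in electronic energy between the minima at the two ends of the path at M06-2X/def2-TZVP//B3LYP-D3(BJ)/def2-SVP in the gas phase.

The shifts of the barrier against the geometry's own level remain, in the same order of levels. For the migration of C3, in electronic energy in the gas phase, the change from B3LYP-D3(BJ)/def2-SVP to B3LYP/def2-SVP//B3LYP-D3(BJ)/def2-SVP raises the barrier, counted from the minimum at the reactant end of the path, by 1.5 kcal/mol. For the same saddle point, in electronic energy in the gas phase, the change from B3LYP-D3(BJ)/def2-SVP to M06-2X/def2-TZVP//B3LYP-D3(BJ)/def2-SVP raises the barrier, counted from the minimum at the reactant end of the path, by 1.8 kcal/mol.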